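`CCC(=O)[C:1]1=[CH:2][O:7][C:9]1(C)C>>CCC(=O)[C:1]([CH:2]=[O:7])=[C:9](C)C`

`C[C:9]1(C)[O:7][CH:2]=[C:1]1c1cccc(C#N)c1>>C[C:9](C)=[C:1](c1cccc(C#N)c1)[CH:2]=[O:7]`

As drawn, from left to right, either reaction is a four-electron ring opening of a 2H-oxete.

What stays the same in the propanoyl member and the 3-cyanophenyl member is the core: a four-membered ring of three carbons and one oxygen, holding one carbon-carbon double bond and carrying two methyl groups on one carbon. Going round the ring, C1 is double-bonded to C2, C2 carries one hydrogen and is bonded to O7, O7 is bonded to C9, and C9, with its two methyl groups, is bonded back to C1. In both reactions O7-C9 breaks and the ring opens. O7-C2 rises to a double bond, C2-C1 drops to a single bond, and C1-C9 rises to a double bond. The one group that is changed sits on C1: a propanoyl group in the propanoyl member, and in the 3-cyanophenyl member a benzene ring with a cyano group at the meta position. C1 stands next to C9, one end of the bond that breaks, and the group stays on C1 throughout. The products are open-chain: C2 and O7 make an aldehyde group on C1, and C1 is double-bonded to C9, which keeps its two methyl groups.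

Each structure is the one optimised at B3LYP-D3(BJ)/def2-SVP, whatever the level of its energy; at 1.0 kcal/mol or less a gap counts as too close to call; for either member a barrier is the height above the reactant at its lowest located minimum; every barrier below is an electronic energy in the gas phase.

At B3LYP/def2-SVP the calculation gives 20.7 kcal/mol for the propanoyl member and 25.0 kcal/mol for the 3-cyanophenyl member; between the two lies a gap of 4.3 kcal/mol, the propanoyl member being the lower.

The propanoyl member comes to a barrier of 19.7 kcal/mol at B3LYP-D3(BJ)/def2-SVP, the 3-cyanophenyl member to one of 24.0 kcal/mol; the gap is 4.3 kcal/mol, and the lower barrier is the propanoyl member's.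

Between B3LYP/def2-SVP and B3LYP-D3(BJ)/def2-SVP the two barriers move by -1.0 kcal/mol (the propanoyl member) and -1.0 kcal/mol (the 3-cyanophenyl member): taken as the 3-cyanophenyl member's barrier less the propanoyl member's, the gap is +4.3 kcal/mol before the change and after, the same to the tenth.

Among 368 counted pairs that 264 reactions of the class form, the sizes of the moves have these medians: 0.5 kcal/mol for a barrier, 0.2 kcal/mol for a gap; for eight of ten gaps the move is 0.4 kcal/mol or less; among the 294 pairs with a called gap at B3LYP/def2-SVP the order is the same at B3LYP-D3(BJ)/def2-SVP for 290, the other way round for none and too close to call for 4; this pair is one of those counted.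

For a further pair of this class, carry the gap over from B3LYP/def2-SVP to B3LYP-D3(BJ)/def2-SVP unchanged and allow 0.4 kcal/mol, which covers eight cases of ten; the barriers themselves move at least twice as far: 0.5 kcal/mol in the median against 0.2 kcal/mol; these numbers are on the change of level alone, not on how true either level is.

Here the gap moves by 0.0 kcal/mol, which is within the allowance of 0.4 kcal/mol; the propanoyl member has the lower barrier at B3LYP/def2-SVP and at B3LYP-D3(BJ)/def2-SVP alike: the order holds.

How often such an estimate holds was counted on some computed cases of the class; for further cases it may hold less often.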